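`N[C:3](=O)[N:5](N)[C:6](O)=[O:9]`

The bonds to be made and broken, C3-O9 and N5-C3, stand in the reaction `N[C:3](=O)[N:5](N)[C:6](O)=[O:9]>>N[C:3](=O)[O:9]/[C:6](O)=[N:5]/N`. A class here gathers steps in which the same bonds change; in this step a carbon-oxygen bond forms, a carbon-nitrogen bond breaks, a carbon-nitrogen single bond becomes a double bond and a carbon-oxygen double bond becomes a single bond; its fellow members are steps that start from one molecule, from two public data sets, recomputed here. In the steps of one class the same bonds change and the same ones share an atom; the members have at most 10 non-hydrogen atoms. The reactant is an open chain built round N5, a nitrogen with three neighbours: the nitrogen of an amino group, the carbonyl carbon C3 and the carbonyl carbon C6. C3 bears a second amino group and a doubly bonded oxygen, and C6 bears a hydroxyl group and the doubly bonded O9. Read along the chain, the reacting atoms run C3, N5, C6, O9, with C3 and O9 as the two ends that have to meet. C3-O9 forms between those ends, and at the saddle point the reacting atoms C3, N5, C6 and O9 form a ring of four atoms. N5-C3 breaks in the same step, N5-C6 rises to a double bond, and C6-O9 drops to a single bond. What is new in the product is the oxygen bridge: O9 now links C3 and C6. N5 now has two neighbours, the amino nitrogen and C6, and C6 bears the hydroxyl group, the bridging O9 and the double bond to N5. In this class one molecule passes through the saddle point; its barriers here are measured from the minimum at the reactant end of the path, at B3LYP-D3(BJ)/def2-SVP, gas phase, on that level's own geometries and harmonic frequencies. To the electronic barrier is added the change in zero-point energy, the energy that a molecule's vibrations keep even at absolute zero. For this step the calculation gives 56.9 kcal/mol in electronic energy and 54.8 kcal/mol with zero-point energy: its correction is -2.1 kcal/mol. Counted over 111 of the class's steps, the correction has a median of -2.5 kcal/mol; the middle four fifths reach from -2.8 kcal/mol to -1.6 kcal/mol; the step told here lies inside that range. The rule to carry over: electronic barrier less 2.5 kcal/mol gives the barrier with zero-point energy, within 0.9 kcal/mol for at least four in five counted steps. Tried on this step: 56.9 kcal/mol with 2.5 kcal/mol taken off comes to 54.4 kcal/mol; the calculation gives 54.8 kcal/mol: 0.4 kcal/mol off, inside the margin.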